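Let us put on the board only what the forecaster could see: the drawn structures, the list of bonds that change, the level and the medium. What stayed hidden from it was every number of the calculation. The reactant is `[H]/N=C(\ON)N(C)C`, and with labels on the reacting atoms it reads `[H]/N=[C:5](\[O:9]N)[N:7](C)[CH3:3]`. The central carbon C5 bears an imine nitrogen, the oxygen O9 with its amino group, and the nitrogen N7 with two methyl groups, of which C3 is one. On the product side we have two molecules, `C[N:7]=[C:5]=N` and `N[O:9][CH3:3]`. Comparing the drawings, C3-O9 forms, C3-N7 breaks and C5-O9 breaks. The four atoms C3, N7, C5 and O9 make a ring of four at the saddle point, so one methyl group changes its partner from nitrogen to oxygen while the oxygen is cut from the central carbon.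

How high did the forecaster put the barrier? The forecaster reasoned that a methyl group handed over inside a four-membered ring should be costly. It reasoned that the bent arrangement at the methyl carbon should raise the cost. The forecaster judged that neither the nitrogen giving up the methyl group nor the oxygen receiving it would offer much stabilisation of charge. In the forecaster's view the new cumulated double bonds would help, but it thought that the ring would outweigh that help. It therefore expected a barrier above those of ordinary polar substitutions.

What about the geometry? The forecaster pictured the methyl carbon about equally placed between N7 and O9. It expected both partial bonds to be long, since it thought that a carbon held in a small ring between two electronegative atoms could not come close to either. The forecaster assumed that breaking and forming would go hand in hand, and it expected a transition state that is central.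

Now we turn to the calculation, geometry before energy. The saddle point shows 1.97 Å for C3-O9 and 2.21 Å for C3-N7 and 1.51 Å for C5-O9 at the transition state. Before we speak of bond orders, a word on what they are: charges are IAO charges and bond orders are Wiberg bond orders in the IAO basis, at B3LYP-D3(BJ)/def2-SVP on the data set's geometries. For the methyl carbon the calculation gives C3-O9 with a bond order of 0.40 at the transition state and C3-N7 with a bond order of 0.40. On how far each has come: C3-O9 stands at 41% of its change in bond order, and C3-N7 stands at 59% of its change in bond order. For the third bond, C5-O9 stands at 28% of its change in bond order. Across all of them, the three forming and breaking bonds have made 43% of their change in bond order on average.

For the energies we need a convention: energies are given in electronic energy at B3LYP-D3/TZVP in the gas phase, unless something else is named, and a barrier is counted from the reactant as the data set optimised it on its own. The energies are the RGD1 data set's own, at B3LYP-D3/TZVP; the set assigned the saddle point to this reaction with a trained classifier and reports no path followed from it at a DFT level; bond orders and charges are ours, at B3LYP-D3(BJ)/def2-SVP on the data set's geometries. The calculation gives a barrier of 86.2 kcal/mol in electronic energy at B3LYP-D3/TZVP in the gas phase (above the reactant as the data set optimised it on its own). Between the two sides it gives a reaction energy in electronic energy at B3LYP-D3/TZVP in the gas phase (between the molecules of the two sides, each as the data set optimised it on its own) that comes to 25.7 kcal/mol. For the back reaction we find a 60.5 kcal/mol reverse barrier in electronic energy at B3LYP-D3/TZVP in the gas phase (above the separate products, each as the data set optimised it on its own).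

Now the verdicts, item by item. On the barrier: the blind forecast of 52.0 kcal/mol for the barrier in electronic energy at B3LYP-D3/TZVP in the gas phase (above the reactant as the data set optimised it on its own) came out 34.2 kcal/mol too low. On the new bond to oxygen: the blind forecast of 2.05 Å for C3-O9 at the transition state came out 0.08 Å too long, which counts as a hit. On the bond to nitrogen: the forecast of 2.02 Å for C3-N7 came out 0.19 Å too short. On the position of the saddle point: the blind forecast that the transition state would be central holds: the transition state is central.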